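Question: for the step `CC([N:8]([O-])[CH:7](C)C)=[C:1]=[NH2+]>>C/C([N:8]=O)=[C:1](\N)[CH:7](C)C`, what would a reader of the structures alone say about the barrier, the two changing bonds and the position of the transition state, and what does the calculation give?

The forecaster pictured an alkyl shift in which the isopropyl carbon bridges its old and its new partner. It reasoned that both changing bonds would be partial at the saddle point. The forecaster thought of the reactant as a charge-separated cumulene, and it reasoned that neutralising both charges should make the product the more stable side. The forecaster argued that the two methyl groups on the migrating carbon would stabilise partial positive character there. The barrier was expected to be that of a facile alkyl shift, because the release of charge separation was thought to be large. On the position, the forecaster reasoned that the driving force would pull the transition state toward the reactant side, but it judged that a bridged shift should be geometrically constrained to a rather symmetric arrangement. The forecaster concluded that the transition state would be central. It expected the forming bond to be somewhat long and the breaking bond to be stretched.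

Now the structures as drawn. In the reactant `CC([N:8]([O-])[CH:7](C)C)=[C:1]=[NH2+]` the isopropyl carbon C7 is bonded to N8, which also carries the oxide oxygen. N8 sits on a methyl-bearing carbon, and that carbon is doubly bonded to C1. C1 is in turn doubly bonded to the cationic nitrogen. In the product `C/C([N:8]=O)=[C:1](\N)[CH:7](C)C` the isopropyl group stands on C1, N8 is part of a nitroso group, and the other nitrogen is an amino group on C1. Between the two pictures C7-N8 breaks and C7-C1 forms. One carbon lies between N8 and C1, so the reacting atoms form a ring of four atoms at the transition state.

The geometry of the saddle point comes next: the calculation gives C7-N8 at 2.24 Å and C7-C1 at 2.42 Å at the transition state. A word on definitions: the charges are IAO charges and the bond orders are of Wiberg's kind, in the IAO basis, at B3LYP-D3(BJ)/def2-SVP on the data set's geometries. In these terms the calculation finds C7-N8 with a bond order of 0.28 at the transition state and C7-C1 with a bond order of 0.38. On how far each has come: C7-N8 has made 69% of its change in bond order, and C7-C1 has made 36% of its change in bond order. C7-N8 is further along than C7-C1 at the transition state. Over both bonds, on average the two forming and breaking bonds stand at 53% of their change in bond order at the transition state. For the three labelled atoms the calculation gives a charge of 0.02 e on C7, a charge of 0.12 e on N8 and a charge of -0.09 e on C1.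

The remaining question is one of energy, and a convention is needed: unless something else is named, an energy here is an electronic energy at B3LYP-D3/TZVP in the gas phase, and a barrier is counted from the reactant as the data set optimised it on its own. The RGD1 data set reports no path followed from this saddle point at a DFT level; it assigned the saddle point to this reaction with a trained classifier; the energies, at B3LYP-D3/TZVP, are the set's own, and the bond orders and charges are ours, at B3LYP-D3(BJ)/def2-SVP on the set's geometries. The data set lists this step in the opposite direction: the side told here as the reactant is the one that it lists as the product, and the barrier told here is counted from the data set's own energies of the saddle point and of that side. For the shift of the isopropyl group the calculation gives a 44.2 kcal/mol barrier in electronic energy at B3LYP-D3/TZVP in the gas phase (above the reactant as the data set optimised it on its own). Between the two sides it gives a -29.7 kcal/mol reaction energy in electronic energy at B3LYP-D3/TZVP in the gas phase (between the molecules of the two sides, each as the data set optimised it on its own). For the back reaction it gives a reverse barrier in electronic energy at B3LYP-D3/TZVP in the gas phase (above the product as the data set optimised it on its own) that comes to 73.9 kcal/mol.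

The verdicts follow, item by item. On the barrier: the blind forecast of 17.0 kcal/mol for the barrier in electronic energy at B3LYP-D3/TZVP in the gas phase (above the reactant as the data set optimised it on its own) was 27.2 kcal/mol too low. On the breaking bond: the blind forecast of 1.92 Å for C7-N8 at the transition state was 0.32 Å too short. On the forming bond: the forecast of 2.10 Å for C7-C1 was 0.32 Å too short. On the position of the saddle point: the blind forecast that the transition state would be central holds: the transition state is central.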